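The question is what the step `COC(=O)C[N+:9](=[CH2:8])[O-:3].N#CC[N:4]=[CH2:6]>>COC(=O)C[N:9]1[CH2:8][N:4](CC#N)[CH2:6][O:3]1` does at its labelled atoms and what barrier the calculation gives for it. The nitrone carries on its nitrogen N9 a methylene group that bears a methyl ester, and the formal positive charge stands on N9, with the formal negative charge on O3. C8 is a methylene end, double-bonded to N9. The imine has its own methylene end, C6, double-bonded to N4, and N4 bears a cyanomethyl group. The step drawn here, read from left to right, is a 1,3-dipolar cycloaddition of a nitrone to an imine. Two bonds form: C8-N4 joins the carbon of the nitrone to the nitrogen of the imine, and O3-C6 joins the oxygen of the nitrone to the carbon of the imine. C8-N9 drops to a single bond, and N4-C6 drops to a single bond. The saddle point has the exo shape, with its reacting atoms in a ring of five atoms. The product is a saturated five-membered ring of one oxygen, two nitrogens and two carbons, with no formal charge on any atom. All barriers rest on electronic energies from B3LYP-D3(BJ)/def2-SVP; nothing was optimised in a solvent model: the gas-phase geometries are kept, and the energy in such a model is computed on them as they are; each barrier stands above the separated molecules. For this step a barrier of 5.0 kcal/mol in the gas phase stands beside one of 9.3 kcal/mol in a conductor-like polarizable continuum model of acetonitrile, a shift of +4.3 kcal/mol with the change of medium. Looking at all 65 counted steps of this class, the shift of the barrier has +3.7 kcal/mol as its median and +2.4 kcal/mol to +4.8 kcal/mol as the span of eight in ten; this step is not one of the counted; it lies within that span. As for a further step of this class, its barrier in the gas phase plus 3.7 kcal/mol stands for the one in the conductor-like model of acetonitrile, the margin being 1.3 kcal/mol, the farthest that the span runs from its median; such a margin leaves the continuum model's own error aside. This step's barrier by the rule is 5.0 kcal/mol plus 3.7 kcal/mol, which is 8.7 kcal/mol, beside 9.3 kcal/mol computed in the conductor-like model of acetonitrile, so that 0.6 kcal/mol lies between the two, inside the margin; with nothing added the gap would be 4.3 kcal/mol.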